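`[C:1]([N:6]1[CH2:2]CN(CC[CH2:4]1)C(=O)c1ccccc1)(=[O:3])[C@@:5](C)(O)C(F)(F)F`

C1-N6 is the bond that moves. Here is the molecule: `[C:1]([N:6]1[CH2:2]CN(CC[CH2:4]1)C(=O)c1ccccc1)(=[O:3])[C@@:5](C)(O)C(F)(F)F`. I read it from the carbonyl. C1 holds O3 and C5, and it is bonded to N6. C5 carries a methyl, a hydroxyl and a trifluoromethyl group. N6 sits in a ring and holds the methylenes C2 and C4. A benzoyl group hangs on the other ring nitrogen. What happens here is a turn around the carbon-nitrogen bond in a tertiary amide. Start and end are drawn alike, with every bond kept. The geometries and energies were computed with a neural network potential named OrbMol v2. A blind forecast came first. It had the kind of step, the drawing and a short note on the start, and no number.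

The forecaster took C1-N6 as a bond with partial double-bond character, and it reasoned that turning it broke the overlap of the nitrogen lone pair with the carbonyl, so the bond had to stretch and N6 had to pucker at the saddle. It began from an ordinary dialkyl amide in the gas phase and then weighed what this molecule changed. The fully substituted C5 crowded whichever ring methylene lay opposite O3, and twisting relieved that clash, which pulled the barrier down. The withdrawing trifluoromethyl and hydroxyl groups made the carbonyl hungrier for the lone pair, which pushed the barrier up a little, and the hydroxyl's hydrogen bond to O3 might weaken somewhat at the saddle. It judged that steric relief won modestly, leaving the barrier a little under the ordinary amide value. For the two forms it saw only a change in which methylene faced C5, with C2 on the shorter bridge and C4 on the longer, and both were plain methylenes, so the gap had to be small. The folding of the ring and the distant benzoyl group might shift this, and it committed to a slight rise from start to end.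

Now the calculation. C2 and C4 trade places: C2 is on the side of O3 at the start, C4 at the end. The dihedral angle O3-C1-N6-C4 passes from about 175° at the start to 63° at the saddle point and to about 0° at the end. At the start the torsion angle O3-C1-N6-C2 is about 0°, at the saddle point -62°, at the end about 170°. At the saddle point both groups on N6 lean toward O3, one on each face of the carbonyl plane. I check the axis next. C1-N6 runs from 1.35 Å through 1.42 Å at the transition state to 1.35 Å. The forecast of 1.44 Å for the axis at the saddle point ended up 0.02 Å too long. The sum of the three bond angles at N6 moves from 360° through about 335° at the transition state to 360°. Only one of the two ways over the top was computed. I look at the carbonyl now. C1-O3 is 1.23 Å at the start, 1.20 Å at the saddle point and 1.23 Å at the end. At the transition state C1-C5 stands at 1.54 Å; it is 1.57 Å at the start and 1.56 Å at the end. OrbMol v2 approximates ωB97M-V in def2-TZVPD. On to the energies. The zero is the starting form, in gas-phase electronic energy, unless said otherwise. The climb takes a barrier of 12.4 kcal/mol in electronic energy. One starting conformer stands behind the barrier. On the barrier in electronic energy the forecaster named 14.0 kcal/mol, which is 1.6 kcal/mol too high. Thermal terms give a free energy barrier of 10.7 kcal/mol at 298 K and one atmosphere (Grimme's treatment of low modes). The end form faces a return barrier of 15.2 kcal/mol in electronic energy. I finish with the two minima. The second minimum sits 2.8 kcal/mol below the first in electronic energy. In free energy at 298 K, the end minus the start is -3.3 kcal/mol. For the end minus the start in electronic energy the guess was 0.4 kcal/mol, 3.2 kcal/mol too high.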